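What can I say about this barrier before anything is computed for this molecule? I start with the drawings and nothing else.

The reactant is `C=C[N:8](O)[O:3][CH:6]=C`. N8 carries a hydroxyl group, a vinyl group, and O3. O3 in turn carries the vinyl carbon C6. The product is `C=C[N+:8](O)([O-:3])[CH:6]=C`. Now C6 sits on N8 directly. N8 bears a formal positive charge with four neighbours, and O3 bears a formal negative charge with N8 as its only neighbour. I read off the changes. N8-C6 forms. C6-O3 breaks. One vinyl group walks from oxygen to the adjacent nitrogen. The three reacting atoms N8, O3 and C6 make a ring of three atoms at the transition state. One molecule, one step, two bonds to follow.

I have no calculation for this case yet. I do have a set of relatives. What makes them relatives, and how many are counted?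

What makes these reactions one class: N8-C6 forms, C6-O3 breaks, and N8-O3 changes its bond order; one reactant molecule; the RGD1 data set, computed anew at B3LYP-D3(BJ)/def2-SVP. Nothing else is shared by rule. The numbers of the class are counted over the 32 reactions of this class from the RGD1 data set that we have computed anew, each with a path of our own that joins its two ends.

Before I take an energy from them, I fix the convention: unless something else is named, an energy here is an electronic energy at ωB97M-V/def2-TZVP on geometries from B3LYP-D3(BJ)/def2-SVP in the gas phase, and a barrier is counted from the minimum at the reactant end of the path.

Now the anchor. The set has a median barrier of the class of 52.5 kcal/mol in electronic energy above the minimum at the reactant end of the path. That number is a median. It is not this reaction's barrier. At the bottom end of the spread stands a 10th-percentile barrier of the class of 42.2 kcal/mol. Where do the products sit relative to the reactants? The set shows a median reaction energy of the class of 21.4 kcal/mol in electronic energy.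

Next step: what does the card say for my molecule, with my molecule kept out of the count? Checked afterwards, the class card's estimate of 52.6 kcal/mol for the barrier in electronic energy above the minimum at the reactant end of the path at ωB97M-V/def2-TZVP//B3LYP-D3(BJ)/def2-SVP in the gas phase, made without this reaction, came out 3.2 kcal/mol too high. How good is such an estimate across the set? The count gives a mean absolute error of 7.2 kcal/mol for the card's own estimate of the barrier in electronic energy (the median of the other members), each member left out in turn.

Now the molecule itself. Its own path has a 49.4 kcal/mol barrier in electronic energy above the minimum at the reactant end of the path at ωB97M-V/def2-TZVP//B3LYP-D3(BJ)/def2-SVP in the gas phase. For the product end, the computed path yields a reaction energy of 14.4 kcal/mol in electronic energy between the minima at the two ends of the path at ωB97M-V/def2-TZVP//B3LYP-D3(BJ)/def2-SVP in the gas phase. Where on the path is the top? In the calculation, the saddle point is late.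

The lengths remain. I take the forming bond and ask how wide the set ranges. It runs from a 10th-percentile N8-C6 length of 1.55 Å at the transition states of the class to a 90th-percentile N8-C6 length of 1.98 Å. For the breaking bond the set has a median C6-O3 length of 1.76 Å. What did the card make of my two bonds? For the forming bond, the class card's estimate of 1.71 Å for N8-C6 at the transition state, made without this reaction, came out 0.19 Å too long. For the breaking bond, the class card's estimate of 1.80 Å for C6-O3 at the transition state, made without this reaction, came out 0.10 Å too long. The optimised saddle point itself has N8-C6 at 1.52 Å and C6-O3 at 1.70 Å at the transition state. Which of the two changes has come further there? I need a yardstick for that: the bond orders are of Wiberg's kind, in the IAO basis, at B3LYP-D3(BJ)/def2-SVP. By that yardstick, N8-C6 is further along than C6-O3 at the transition state.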